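Bonds to track in `C[C@@H:5]1[CH2:1][C:6](CC#N)=[N:3]1>>C/[CH:5]=[N:3]\[C:6](CC#N)=[CH2:1]`: C1-C5 breaks, C1-C6 rises to a double bond, N3-C5 rises to a double bond, and C6-N3 drops to a single bond. The left-hand molecule is a four-membered ring of one nitrogen and three carbons, and the right-hand molecule is an open chain. As drawn, from left to right, this step is a four-electron ring opening of a 1-azetine.

My own walk round the ring, so I don't mix up the labels: C5 is singly bonded to N3 and to C1, C1 is singly bonded to C6, and C6 is doubly bonded to N3, which closes the loop. Now what each atom carries. C1 is a bare ring methylene with two hydrogens and no other group. C5, its partner in the bond that breaks, bears a methyl group and one hydrogen, and it is drawn as a stereocentre. C6 has no hydrogen; its one group outside the ring is a cyanomethyl group, a methylene carrying a cyano group. N3 has nothing on it beyond its ring bonds.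

On the product side, the same four atoms form a chain in the order C5, N3, C6, C1. C5 still has its methyl group and its hydrogen, and it is now doubly bonded to N3, so the stereocentre is gone. The double bond between N3 and C5 is drawn with a defined geometry, with the methyl group and C6 on the same side. N3 is singly bonded to C6. C6 still has the cyanomethyl group and is doubly bonded to C1, which is now a terminal methylene with the same two hydrogens.

Bookkeeping for later: one bond breaks, and no new bond forms between atoms that were unconnected. No hydrogen moves. The cyano group and the methyl group look the same on both sides of the arrow. The reactant has one double bond among these four atoms, and the product has two.

How far a bond has come means the share that it has made of its change in Wiberg bond order between the path's two ends; energies are electronic, at B3LYP-D3(BJ)/def2-SVP, in the gas phase, counted from the minimum at the reactant end of the path. The barrier comes to 38.5 kcal/mol, the reaction energy to -5.9 kcal/mol. The saddle point in numbers: C1-C5 2.16 Å (bond order 0.54). There the breaking bond has come 46% of its way; in its class, 284 steps computed alike, the median is 46% and eight of ten lie between 44% and 50%: this step lies inside that span. These steps split at their median reaction energy, -6.2 kcal/mol: the more downhill half has its saddle points at a median of 45%, the other half at 47%: in this class the bonds have come less far at the saddle points of the more downhill steps; this step is of the less downhill half. Three classes, computed alike and ordered by their median reaction energies, each with that median and, behind it, the median of how far the bonds have come at its saddle points: 145 steps of the kind a 1,3-dipolar cycloaddition of an azide to an alkyne: -66.6 kcal/mol, 22%; 614 steps of the kind a hetero-Diels-Alder reaction of a diene with a heterodienophile: -15.4 kcal/mol, 43%; this step's own class, 284 steps: -6.2 kcal/mol, 46%. Within 4 points of the median of this step's class: there lie eight of ten or more of its steps, and so much a next step of the class has to allow for; less far the more downhill that next step is.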